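The drawn reaction is `c1c(cccc1[N+]([O-])=O)/C=N/N=C1/N(C([C@@H:2](CC(=O)O)[S:5]1)=O)C.[N:4]1(C(c2c(cccc2)C1=O)=O)[O:8]>>N(=C1\N(C)C([C:2]([S:5]1)CC(O)=O)=O)/N=C/c1cc([N+](=O)[O-])ccc1.O=C1[N:4](C(=O)c2c1cccc2)[OH:8]`. The substrate is built on a five-membered ring. C2 in that ring carries H2 and an arm ending in a carboxylic acid group, and it is bonded to S5 and to a carbonyl carbon. The phthalimide oxyl has its oxygen O8 on the ring nitrogen N4. Across the arrow, C2-H2 breaks and H2-O8 forms.

In kind, the step is a hydrogen atom transfer to the phthalimide N-oxyl radical.

What should the energy of this step be? The forecaster was shown the structures, the bonds that change, the method and the questions, and no number. The forecaster reasoned that S5 and the lactam carbonyl next to C2 would both help that carbon carry the radical. The forecaster judged C2-H2 to be weaker than an ordinary tertiary bond and weaker than the new H2-O8 bond. The step should therefore release energy. The forecaster thought the electrophilic oxyl radical would gain from electron density at the sulfur-bearing carbon. It reasoned that loss of zero-point energy in the stretching mode would lower the electronic barrier. It thought the change to free energy would add only a small amount.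

Where should the hydrogen sit at the transition state? The forecaster reasoned that a step releasing energy should have a slightly early transition state. It expected H2 to sit near the centre between C2 and O8, with H2-O8 slightly longer than C2-H2.

How do the energies come out? Both energies and geometries come from a neural network potential, OrbMol v2. The potential mimics ωB97M-V/def2-TZVPD. A small network taught on like steps at the potential's target DFT level adjusted the electronic energies and left the geometries unchanged. Throughout, the measure is gas-phase free energy (298 K, 1 atm, Grimme's treatment of low modes), from the two partners' complex. Between the two sides of the step the calculation sets a -3.2 kcal/mol reaction energy between the path's two minima, where the products stay together as one complex. The hydrogen transfer has an activation barrier of 18.1 kcal/mol. The blind guess of 10.0 kcal/mol for the barrier ended up 8.1 kcal/mol too low. Just one starting arrangement and conformer of the partners was followed.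

What happens away from the transferring hydrogen? The sulfur bond at C2 comes as C2-S5 at 1.81 Å at the reactant end, C2-S5 at 1.75 Å at the saddle point and C2-S5 at 1.71 Å at the path's product end. On the radical side, the nitrogen-oxygen bond comes as N4-O8 at 1.25 Å in the path's first minimum, N4-O8 at 1.32 Å at the saddle and N4-O8 at 1.36 Å in the path's last minimum.

How far is the breaking bond stretched? The optimised structures carry C2-H2 at 1.09 Å at the path's start and C2-H2 at 1.33 Å in the transition structure. The guess of 1.27 Å for C2-H2 was 0.06 Å too short.

And the bond that forms? The computed structures have H2-O8 measuring 0.98 Å at the product end and H2-O8 at 1.20 Å at the saddle. The forecast of 1.29 Å for H2-O8 came out 0.09 Å too long. Thermal terms stem from the uncorrected potential.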